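What can be said about the barrier of this hydrogen shift before anything is computed for this molecule? The drawings come first, and a set of related reactions can be consulted afterwards.

What do the structures show? The reactant `COc1[nH]c[n:3][cH:7]1` is a ring of five atoms with two nitrogens and three carbons, and it carries a methoxy group. One nitrogen already holds a hydrogen; the other, N3, holds none. N3 is bonded to C7, and C7 holds H7. In the product `COc1[nH][cH+][nH:3][c-:7]1` the former H7 stands on N3, C7 is drawn with a negative formal charge, and the carbon between the two nitrogens is drawn with a positive one.

Which bonds must change? C7-H7 breaks and N3-H7 forms. The hydrogen moves between two atoms that are bonded to one another, so the reacting atoms N3, C7 and H7 make a ring of three atoms at the transition state.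

How are the energies counted? For what comes below, the level is ωB97M-V/def2-TZVP//B3LYP-D3(BJ)/def2-SVP in the gas phase and the energies are given in electronic energy, unless something else is named; a barrier is counted from the minimum at the reactant end of the path.

How high is the climb for this molecule itself? The calculation finds a barrier of 83.9 kcal/mol in electronic energy above the minimum at the reactant end of the path at ωB97M-V/def2-TZVP//B3LYP-D3(BJ)/def2-SVP in the gas phase. Where does the path end? At the product side stands a reaction energy of 42.3 kcal/mol in electronic energy between the minima at the two ends of the path at ωB97M-V/def2-TZVP//B3LYP-D3(BJ)/def2-SVP in the gas phase. As for the place of the saddle point along the path, this is a central transition state.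

Now to the opening question. What do the members share?

The members of the class share this much: N3-H7 forms, and C7-H7 breaks, from one reactant molecule, in the data set of Grambow, Pattanaik and Green, computed anew at B3LYP-D3(BJ)/def2-SVP. Nothing else is shared by rule. The numbers of the class are counted over 52 of the reactions of this class from the data set of Grambow, Pattanaik and Green that we have computed anew, drawn by lot, each with a path of our own that joins its two ends.

Where do the barriers of that class lie? The anchor is a median barrier of the class of 69.9 kcal/mol in electronic energy above the minimum at the reactant end of the path. Around it the spread is marked by a 10th-percentile barrier of the class of 63.2 kcal/mol and a 90th-percentile barrier of the class of 83.9 kcal/mol.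

What does the card say for this molecule when its own result is kept out? In the comparison, the class card's estimate of 69.8 kcal/mol for the barrier in electronic energy above the minimum at the reactant end of the path at ωB97M-V/def2-TZVP//B3LYP-D3(BJ)/def2-SVP in the gas phase, made without this reaction, came out 14.1 kcal/mol too low.

How good is such an estimate across the class? The test gives a mean absolute error of 6.9 kcal/mol for the card's own estimate of the barrier in electronic energy (the median of the other members), each member left out in turn. Counted another way, for 13% of the members the left-out estimate lies within two kcal/mol of the calculated barrier.

What about the geometry of the three-atom ring? Across the class the calculations mark a 10th-percentile N3-H7 length of 1.15 Å at the transition states of the class and a 90th-percentile C7-H7 length of 1.57 Å.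

How long are the two bonds at this reaction's own saddle point? The optimised structure has N3-H7 at 1.17 Å and C7-H7 at 1.38 Å at the transition state.

How close did the card come for the forming bond? Here the class card's estimate of 1.18 Å for N3-H7 at the transition state, made without this reaction, came out 0.01 Å too long.

And for the breaking bond? Here the class card's estimate of 1.39 Å for C7-H7 at the transition state, made without this reaction, came out 0.01 Å too long.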